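`C/[CH:6]=[N+:5](/C)[O-:9].C[C:3](C)=[CH:8]CC#N`

C6 of the nitrone `C/[CH:6]=[N+:5](/C)[O-:9]` bears a methyl group, N5 a second methyl group, and O9 the negative charge. The alkene `C[C:3](C)=[CH:8]CC#N` bears two methyl groups on C3 and a cyanomethyl chain on C8. In the acetyl member the nitrone is `CC(=O)/[CH:6]=[N+:5](/C)[O-:9]`, with an acetyl group on C6 and the alkene unchanged. The reaction of the methyl member is `C/[CH:6]=[N+:5](/C)[O-:9].C[C:3](C)=[CH:8]CC#N>>C[C@@H:6]1[N:5](C)[O:9][C:3](C)(C)[C@@H:8]1CC#N`: C6-C8 forms, O9-C3 forms, and a ring of five atoms closes. The one change sits on C6, an atom that gains a bond.

What should that change do to the barrier? The forecaster reasoned that the deciding factor would be electronic. To the forecaster the alkene would be an ordinary electron donor. It reasoned that the occupied orbital of the alkene would pair with the empty orbital of the nitrone. An acetyl group should lower that empty orbital and make C6 more electrophilic. A methyl group should do the opposite. The forecaster thought that lost conjugation in the acetyl nitrone would temper the gain. The forecaster concluded that the acetyl member would have the lower barrier; it guessed a size for the gap as well.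

The setting, unless another is named: electronic energy, ωB97M-V/def2-TZVP//B3LYP-D3(BJ)/def2-SVP, the gas phase, with a barrier measured from the separated molecules. The blind forecast that the acetyl member would have the lower barrier holds: the barrier in electronic energy above the separated molecules at ωB97M-V/def2-TZVP//B3LYP-D3(BJ)/def2-SVP in the gas phase for the methyl member, 15.8 kcal/mol, is higher than that for the acetyl member, 13.8 kcal/mol. On the size of the gap, the blind forecast of 2.0 kcal/mol for the gap by which the acetyl member would lie below the other, both barriers taken in electronic energy above the separated molecules at ωB97M-V/def2-TZVP//B3LYP-D3(BJ)/def2-SVP in the gas phase, came out exactly right, which counts as a hit. Set side by side, the barrier in electronic energy above the separated molecules at ωB97M-V/def2-TZVP//B3LYP-D3(BJ)/def2-SVP in the gas phase of the methyl member lies 2.0 kcal/mol above that of the acetyl member.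

What do the two transition states look like? Each is exo with respect to the cyanomethyl group, with the reacting atoms in a ring of five atoms, and the carbonyl group of the acetyl member is s-trans. Bond orders are Wiberg bond orders in the IAO basis, at B3LYP-D3(BJ)/def2-SVP.

How far has each new bond come? The varied group stands on C6. The bond to ask about is C6-C8, and then O9-C3. In the calculation, at the transition state of the methyl member, C6-C8 and O9-C3 are about equally far along. Turning to the other nitrone, at the transition state of the acetyl member, O9-C3 and C6-C8 are about equally far along. The two members are about the same in the mean share of their change in bond order that the two forming bonds have made, the share of its change in bond order that C6-C8 has made, the share of its change in bond order that O9-C3 has made and the synchronicity, all at the transition state. Along the path as a whole, the transition state is early in both members.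

Where does the step end? The reaction energy in electronic energy between the separate, relaxed molecules of the two sides at ωB97M-V/def2-TZVP//B3LYP-D3(BJ)/def2-SVP in the gas phase for the acetyl member, -35.1 kcal/mol, and that for the methyl member, -34.6 kcal/mol, are about the same.

How does the pair of barriers look at the level of the geometries? The barrier in electronic energy above the separated molecules at B3LYP-D3(BJ)/def2-SVP in the gas phase for the methyl member, 9.9 kcal/mol, is higher than that for the acetyl member, 8.6 kcal/mol.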